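Start with the groups at the reacting atoms, read straight off `CC[C:5]#[N+:6][N-:1]C.N#C[C:2](C#N)=[CH2:4]>>CC[C:5]1=[N:6][N:1](C)[C:2](C#N)(C#N)[CH2:4]1`: an ethyl group on C5, a methyl group on N1, two cyano groups on C2, two hydrogens on C4, and no substituent at all on N6. As drawn, from left to right, this step is a 1,3-dipolar cycloaddition of a nitrile imine to an alkene.

The left partner is `CC[C:5]#[N+:6][N-:1]C`. Its reacting part is a three-atom unit: C5 has a triple bond to N6, N6 carries the formal plus charge, and N1, bonded to N6, carries the formal minus charge. The molecule is neutral overall, and both charges sit inside that unit. The right partner is `N#C[C:2](C#N)=[CH2:4]`, with a double bond between C2 and C4. C2 is the end with the two cyano groups and has no hydrogen; C4 is the methylene end.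

The labels pair the ends up this way: the ethyl-bearing carbon C5 meets the methylene end C4, and the methyl-bearing nitrogen N1 meets the cyano-bearing carbon C2. Two bonds form, C5-C4 and N1-C2. C4-C2 drops to a single bond. C5-N6 is triple on the left and double on the right. The cyano groups, the ethyl group and the methyl group keep all their own bonds as drawn.

New in `CC[C:5]1=[N:6][N:1](C)[C:2](C#N)(C#N)[CH2:4]1` is a five-membered ring, with the formal charges gone from N6 and N1. C2 now bears N1, C4 and both cyano groups. C5 bears the ethyl group, and C4 is a ring methylene between C5 and C2. N1 bears its methyl group and is a neutral ring nitrogen.

Both barriers are electronic energies in the gas phase, counted from the complex of the two partners, on geometries from B3LYP-D3(BJ)/def2-SVP. Counted from the separated molecules this step's barrier at B3LYP-D3(BJ)/def2-SVP is negative, -10.7 kcal/mol: the two first bind to a complex 10.8 kcal/mol below them, and the saddle point still lies below where they started; so the barriers here count from that complex. One caution: in a basis of this size each partner borrows the other's basis functions once the two are close, which lowers the complex and the transition state by a few kcal/mol against the separated molecules (basis-set superposition). This step's barrier is 0.1 kcal/mol at B3LYP-D3(BJ)/def2-SVP and 1.1 kcal/mol at ωB97M-V/def2-TZVP: it moves by +1.0 kcal/mol. That move has a median of +1.8 kcal/mol in its class (285 steps computed alike) and runs from +0.5 kcal/mol to +3.1 kcal/mol in eight of ten: this step lies inside that span. The barrier at B3LYP-D3(BJ)/def2-SVP with the class's median added came within 1.3 kcal/mol of the barrier at ωB97M-V/def2-TZVP in eight of ten or more of these steps: allow for as much on a next step of the class. For this step the sum is 1.9 kcal/mol and the barrier at ωB97M-V/def2-TZVP 1.1 kcal/mol: 0.8 kcal/mol apart, within the allowance; without the median added the miss is 1.0 kcal/mol; this step is itself among the 285 steps counted.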